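On seeing `[NH+:9]1(CCCC1)[C@@](OCC(F)(F)F)(/C(=C/CCCCC)[C@@H](C(=O)O)C)[O-:2].[nH:10]1[c:8](=[O:7])cccc1>>C([C@H](/C([C@@]([N:9]1CCCC1)(OCC(F)(F)F)[OH:2])=C\CCCCC)C)(O)=O.c1ccc[c:8]([OH:7])[n:10]1`, the forecaster thought of the pyridone as a two-point shuttle. As drawn, the step is a proton relay via 2-pyridone that turns a zwitterionic tetrahedral adduct into the neutral one.

Start with what the drawing gives. In the substrate, O2 carries the formal negative charge. N9, the pyrrolidine nitrogen, carries the formal positive charge and H9. O2 and N9 sit on the same carbon, which also bears the trifluoroethoxy group. The carboxylic acid group and the alkene chain stay as drawn on both sides. In the pyridone, H10 sits on the ring nitrogen N10, and O7 is the carbonyl oxygen on C8. Between the two sides, O2-H10 and H9-O7 form, while N9-H9 and N10-H10 break. Two bonds form and two break. O7-C8 turns into a single bond.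

The forecaster judged the charge-separated reactant to be very high in energy. It reasoned that the negative oxygen O2 would pull hard on H10. It assumed that the trifluoroethoxy group would soften that pull a little. It expected H10 to move first, and it expected N10-H10 to be clearly stretched at the transition state. The forecaster reasoned that O7 would then become basic enough to pull on H9. It expected N9-H9 to lengthen more moderately, since this proton should follow the first. The forecaster pictured the partners lying close to the geometry of the proton transfer. It concluded that little reorganisation should be needed, and that the barrier should rest on that.

Now the calculation. For the energies that come next, counting starts at the starting minimum, with gas-phase electronic energy; at the reactant end the molecules lie together as one complex. Behind coordinates and energies stands a neural network potential, OrbMol v2.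

Here the calculation shows a barrier that comes to 4.3 kcal/mol; the blind forecast of 3.0 kcal/mol for the barrier was 1.3 kcal/mol too low. For the step as a whole there is a reaction energy of -0.9 kcal/mol between the two end minima, where the products lie together as one complex. At this level, and measured against that product complex, the charge-separated reactant in its complex lies lower than the forecaster judged. The barrier starts from one conformer and arrangement of the partners, and a lower one may exist.

Next come the bonds themselves, beginning with the two that form. Bond orders are of Wiberg's kind, from GFN2-xTB. The product has O2-H10 at 0.99 Å at the product end of the path and an H9-O7 distance of 1.01 Å at the product end. The saddle point has O2-H10 measuring 1.16 Å at the saddle point and an H9-O7 distance of 1.50 Å in the transition structure. Beside those lengths stand O2-H10 with a bond order of 0.50 and H9-O7 with a bond order of 0.18. On the pyridone ring, the optimised structure shows O7-C8 with a bond order of 1.39.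

For the proton on the pyridone, the reactant has N10-H10 of length 1.05 Å at the path's start. The transition state carries N10-H10 with a bond order of 0.37 at the transition state. The same picture has N10-H10 measuring 1.34 Å at the transition state, and the guess of 1.40 Å for N10-H10 was 0.06 Å too long.

Turning to the proton on the pyrrolidine nitrogen, the reactant has N9-H9 at 1.04 Å at the reactant end. The transition state carries N9-H9 with a bond order of 0.70 at the saddle point. That structure shows N9-H9 at 1.09 Å at the transition state, and the forecast of 1.20 Å for N9-H9 lay 0.11 Å too long. The potential was fitted to ωB97M-V with def2-TZVPD. A fit to DFT on similar steps lowered the energy of the saddle point by three tenths of a kcal/mol. Electronic energies hold no zero-point energy, while a hydrogen moves in this step.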